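`C[Si](C)(C)[C:4]1=[C:2](Cl)[CH2:1][C:8](=[O:7])[CH2:5]1`

Two methylene groups, C1 and C5, flank the ketone carbon C8 in the drawing: `C[Si](C)(C)[C:4]1=[C:2](Cl)[CH2:1][C:8](=[O:7])[CH2:5]1>>C[Si](C)(C)[C:4]([C:2](Cl)=[CH2:1])=[CH2:5].[C-:8]#[O+:7]`. As drawn, from left to right, this step is a cheletropic loss of carbon monoxide from a cyclic ketone to a diene. In the reactant, C1 is bonded to C2 and C5 to C4, a double bond joins C2 and C4, and the ring has five atoms. C2 carries a chlorine, and C4 carries a trimethylsilyl group through its silicon. C8 carries the carbonyl oxygen O7. Two bonds break: C1-C8 and C5-C8, the two that hold the carbonyl carbon in the ring. C8 leaves with O7 as carbon monoxide, `[C-:8]#[O+:7]`, where C8-O7 is drawn as a triple bond, with a formal negative charge on C8 and a formal positive charge on O7. The other product is the open-chain diene `[CH2:1]=[C:2](Cl)[C:4](=[CH2:5])[Si](C)(C)C`, with its four carbons in the row C1, C2, C4, C5. C1-C2 rises to a double bond, C4-C5 rises to a double bond, and C2-C4 drops to a single bond. C1 and C5 are the terminal methylene carbons of the diene. Every structure stays as optimised in the gas phase; a solvent model changes the energy alone; each barrier stands above the reactant at its lowest located minimum; the barriers told here are electronic energies, all at B3LYP-D3(BJ)/def2-SVP. For this step the calculation gives a barrier of 54.3 kcal/mol in the gas phase and of 55.5 kcal/mol in a conductor-like polarizable continuum model of toluene: a change of +1.2 kcal/mol. In the class as counted, 453 steps, the shift of the barrier has +1.1 kcal/mol as its median and +0.6 kcal/mol to +1.4 kcal/mol as the span of eight in ten; this step, itself counted, lies within that span. When a further step of the class is taken up, the barrier in the gas phase plus 1.1 kcal/mol serves as the estimate of the one in the conductor-like model of toluene, plus or minus 0.5 kcal/mol, the span's greatest distance from the median; the margin is on the shift alone, not on how true the continuum model is. On the present step 54.3 kcal/mol plus 1.1 kcal/mol comes out at 55.4 kcal/mol; the barrier computed in the conductor-like model of toluene is 55.5 kcal/mol; the two lie 0.1 kcal/mol apart, inside the margin; the barrier in the gas phase, left as it is, lies 1.2 kcal/mol from the value computed in the conductor-like model of toluene.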